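Start with the bonds you have to make and break in `C[C:8]#[N+:5][S-:3].C[N:2]=[CH2:1]>>C[C:8]1=[N:5][S:3][CH2:1][N:2]1C`. Two new bonds form: C8-N2 and S3-C1. No bond breaks outright: N2-C1 drops to a single bond, and C8-N5 is drawn triple on the left and double on the right. What do you end up with? A ring of five atoms, `CC1=NSCN1C`. The step drawn here, read from left to right, is a 1,3-dipolar cycloaddition of a nitrile sulfide to an imine.

Now two questions. How high is the barrier of this step? And when you quote a number for it, which kind of energy do you mean, and counted from which zero?

Energies are given in electronic energy at ωB97M-V/def2-TZVP//B3LYP-D3(BJ)/def2-SVP in the gas phase, unless something else is named, and a barrier is counted from the separated molecules. Begin with the bare electronic energy of the saddle point. The calculation gives a barrier in electronic energy above the separated molecules at ωB97M-V/def2-TZVP//B3LYP-D3(BJ)/def2-SVP in the gas phase that comes to 3.4 kcal/mol. One saddle point can carry several numbers, all correct, and you will now walk through them one kind of energy at a time.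

Put in the zero-point energy and you read a barrier in electronic energy with zero-point energy above the separated molecules at ωB97M-V/def2-TZVP//B3LYP-D3(BJ)/def2-SVP in the gas phase that comes to 4.7 kcal/mol. Go on to enthalpy, and the same saddle point shows a barrier in enthalpy above the separated molecules at ωB97M-V/def2-TZVP//B3LYP-D3(BJ)/def2-SVP in the gas phase that comes to 4.1 kcal/mol. The next quantity is the one that enters the rate constant of a step: the work it takes, at fixed temperature and pressure, to reach the transition state. For this saddle point you have a barrier in free energy (harmonic, 1 atm) above the separated molecules at ωB97M-V/def2-TZVP//B3LYP-D3(BJ)/def2-SVP in the gas phase that comes to 15.4 kcal/mol. What about the low modes? Treated after Grimme, they give a barrier in free energy (low modes after Grimme, 1 atm) above the separated molecules at ωB97M-V/def2-TZVP//B3LYP-D3(BJ)/def2-SVP in the gas phase that comes to 15.7 kcal/mol. And the standard state? Go back to the harmonic treatment and change that one setting: the result is a barrier in free energy (harmonic, 1 M) above the separated molecules at ωB97M-V/def2-TZVP//B3LYP-D3(BJ)/def2-SVP in the gas phase that comes to 13.5 kcal/mol. With the low modes after Grimme, the same switch brings a barrier in free energy (low modes after Grimme, 1 M) above the separated molecules at ωB97M-V/def2-TZVP//B3LYP-D3(BJ)/def2-SVP in the gas phase that comes to 13.8 kcal/mol.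

Every number so far is counted from the separated molecules. What about the complex that the two partners form? That minimum at the reactant end of the path is a starting point of its own. From it you read a barrier in electronic energy above the complex of the two partners at ωB97M-V/def2-TZVP//B3LYP-D3(BJ)/def2-SVP in the gas phase that comes to 10.0 kcal/mol. With the low modes after Grimme, the same zero brings a barrier in free energy (low modes after Grimme, 1 atm) above the complex of the two partners at ωB97M-V/def2-TZVP//B3LYP-D3(BJ)/def2-SVP in the gas phase that comes to 11.9 kcal/mol. How far apart do the two zeros lie? Counted from the complex of the two partners the barrier in electronic energy at B3LYP-D3(BJ)/def2-SVP in the gas phase is 8.2 kcal/mol higher than counted from the separated molecules. The depth of the complex is no sharp number here: in a double-zeta basis close partners borrow each other's basis functions, and that lowers both the complex and the transition state by a few kcal/mol against the separated molecules.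

Finally, where does the step lead? The step has a -41.6 kcal/mol reaction energy in electronic energy between the minima at the two ends of the path at ωB97M-V/def2-TZVP//B3LYP-D3(BJ)/def2-SVP in the gas phase. The path also shows a -34.6 kcal/mol reaction energy in electronic energy between the minima at the two ends of the path at B3LYP-D3(BJ)/def2-SVP in the gas phase.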